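`COc1ccc([C:1]#[N+:9][CH2-:6])cc1.C[Se][CH:5]=[CH2:8]`

The bonds at stake carry the labels C1-C8, C6-C5, C8-C5 and C6-N9 in the reaction as drawn: `COc1ccc([C:1]#[N+:9][CH2-:6])cc1.C[Se][CH:5]=[CH2:8]>>COc1ccc([C:1]2=[N:9][CH2:6][C@H:5]([Se]C)[CH2:8]2)cc1`. As drawn, from left to right, this step is a 1,3-dipolar cycloaddition of a nitrile ylide to an alkene.

Two bonds form, C1-C8 and C6-C5, and none breaks. C8-C5, the double bond of the alkene, drops to a single bond. C6-N9 is drawn as a single bond on both sides of the arrow, and the drawing alone gives it no change. The triple bond between carbon and nitrogen in the ylide stands as a double bond in the product.

Consider the ylide, `[CH2-:6][N+:9]#[C:1]c1ccc(OC)cc1`, atom by atom. C1 carries a phenyl ring with a methoxy group in the para position. N9 is drawn with a formal positive charge and has C1 and C6 as its only neighbours. C6 is a methylene carbon with a formal negative charge.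

The alkene, `[CH2:8]=[CH:5][Se]C`, is unsymmetrical as drawn. C5 carries one hydrogen and a selenium atom, and that selenium carries a methyl group. C8 is a terminal methylene carbon with two hydrogens and no other group.

The labels fix how the two partners join. The terminal methylene carbon of the alkene bonds to the aryl-bearing carbon of the ylide, and the selenium-bearing carbon bonds to the methylene carbon of the ylide. C8 therefore ends up between C1 and C5, and C6 between N9 and C5.

The product, `COc1ccc([C:1]2=[N:9][CH2:6][C@H:5]([Se]C)[CH2:8]2)cc1`, is a neutral five-membered ring of one nitrogen and four carbons. In it, C1 is the doubly bonded ring carbon and still carries the aryl group, with N9 as its doubly bonded neighbour. C5 still carries the selenium and its methyl group, and it is drawn with a defined configuration. The methoxy group, the aryl ring and the methyl group on selenium take part in none of the listed bond changes.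

These structures establish which atoms end up joined, and that is all they establish. The position of the saddle point is a separate question, and it rests on the path that the calculation followed from that point down to both ends. How far have C1-C8 and C6-C5 come at the saddle point, and where does that place this step among its like?

How far a bond has come means the share that it has made of its change in Wiberg bond order between the path's two ends; energies are electronic, at B3LYP-D3(BJ)/def2-SVP, in the gas phase, counted from the complex of the two partners. The barrier comes to 11.4 kcal/mol, the reaction energy to -65.0 kcal/mol. At the saddle point C1-C8 measures 2.37 Å (bond order 0.26) and C6-C5 measures 2.55 Å (bond order 0.23). On the mean the two forming bonds have come 24% of their way at the saddle point; the 166 steps of its class computed alike show a median of 23%, eight of ten between 17% and 27%: this step lies inside that span. These steps split at their median reaction energy, -61.9 kcal/mol: the more downhill half has its saddle points at a median of 22%, the other half at 24%: in this class the bonds have come less far at the saddle points of the more downhill steps; this step is of the more downhill half. Three classes, computed alike and ordered by their median reaction energies, each with that median and, behind it, the median of how far the bonds have come at its saddle points: this step's own class, 166 steps: -61.9 kcal/mol, 23%; 68 steps of the kind a [2+2] cycloaddition of two ketenes to a cyclobutane-1,3-dione: -27.8 kcal/mol, 39%; 46 steps of the kind a 1,3-shift of a silyl group from nitrogen to oxygen: +9.2 kcal/mol, 51%. On the same geometries the more reliable ωB97M-V/def2-TZVP gives this step a reaction energy of -72.6 kcal/mol. At ωB97M-V/def2-TZVP the median reaction energy for this step's class would be about -70 kcal/mol in place of -61.9 kcal/mol.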